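I read the drawing: `Clc1cccc([C:9]2=[CH:4][C@@H:2]([SiH3:5])[CH:7]=[CH:3]2)c1>>Clc1cccc([C:9]2=[CH:3][C@H:7]([SiH3:5])[CH:2]=[CH:4]2)c1`. The silyl group sits on C2. C2 is the one saturated carbon of a five-membered ring. Its ring neighbours are C4 and C7. The ring's other two carbons are C9 and C3. C9 carries a chlorophenyl group, with the chlorine meta to the link. C3, C4 and C7 each carry one hydrogen. On the left the ring double bonds are C9-C4 and C7-C3. So each neighbour of C2 is a doubly bonded carbon. On the right the silyl group sits on C7, and the ring double bonds are C2-C4 and C3-C9.

Now I compare the two sides bond by bond. Si5-C7 forms. Si5-C2 breaks. C2-C4 rises to a double bond. C3-C9 rises to a double bond. C7-C3 drops to a single bond. C9-C4 drops to a single bond. That is the whole list. The silyl group moves to the neighbouring carbon, and each double bond shifts one position around the ring. C9 holds its chlorophenyl group and sits in a double bond on both sides. No bond to the chlorine changes. I commit to that reading.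

The step drawn here, read from left to right, is a [1,5]-sigmatropic shift of a silyl group around a cyclopentadiene ring.

I set beside this what a forecaster reasoned from the structures alone. The forecaster reasoned that silicon should migrate well. It argued that silicon's bonds to carbon were long and polarisable. The forecaster thought that the five-membered ring would hold C2 and C7 close together. It pictured a bridged transition state with the silicon roughly equidistant from C2 and C7. The forecaster concluded that the breaking bond and the forming bond would change in concert. It argued that the two ends would lie close in energy, so the transition state should sit at the midpoint. It expected no intermediate, so the path should run in a single stage. The forecaster guessed the barrier from what silyl shifts of this kind should need. It thought that the aryl group on C9 would neither raise nor lower that barrier much.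

I turn to the calculation. Before any energy, one convention: unless something else is named, an energy here is an electronic energy at B3LYP-D3(BJ)/def2-SVP in the gas phase, and a barrier is counted from the minimum at the reactant end of the path. For the bonds, the charges are IAO charges and the bond orders are of Wiberg's kind, in the IAO basis.

The atoms to watch are Si5, C2 and C7. I start with a point at the reactant side of the stretch. At 1% of the stretch of the path in which the bonds change the electronic energy at B3LYP-D3(BJ)/def2-SVP in the gas phase is 2.3 kcal/mol above the minimum at the reactant end of the path, with Si5-C7 at 2.58 Å (bond order 0.07), Si5-C2 at 1.94 Å (0.77).

Next I want the top of the climb. Where does the transition state lie? The transition state comes at 50% of the stretch of the path in which the bonds change. On its position, the blind forecast that the transition state would be central holds: judged by how far the bond changes have come, the transition state is central. How far have the two silicon bonds come at that point? At 50% of the stretch of the path in which the bonds change the electronic energy at B3LYP-D3(BJ)/def2-SVP in the gas phase is 14.3 kcal/mol above the minimum at the reactant end of the path, with Si5-C7 at 2.16 Å (bond order 0.43), Si5-C2 at 2.16 Å (0.42).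

How high is that top? The calculation finds a barrier in electronic energy above the minimum at the reactant end of the path at B3LYP-D3(BJ)/def2-SVP in the gas phase that comes to 14.3 kcal/mol. Beside it stands a barrier in electronic energy above the minimum at the reactant end of the path at ωB97M-V/def2-TZVP//B3LYP-D3(BJ)/def2-SVP in the gas phase that comes to 12.7 kcal/mol. For the height, the blind forecast of 14.0 kcal/mol for the barrier in electronic energy above the minimum at the reactant end of the path at B3LYP-D3(BJ)/def2-SVP in the gas phase lies 0.3 kcal/mol under the calculated value and counts as a hit.

Do the two silicon bonds change together or one after the other? Si5-C7 is half changed at 50% of the stretch of the path in which the bonds change, and Si5-C2 is half changed at 50% of that stretch. Concerning their sequence, the blind forecast that the two bonds would change together along the path is left without a verdict here.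

Now the path as a whole. The forecast that the path would run in one stage holds: the path has a single stage.

I go past the saddle and ask where the silicon stands near the close of the stretch. At 97% of the stretch of the path in which the bonds change the electronic energy at B3LYP-D3(BJ)/def2-SVP in the gas phase is 2.8 kcal/mol above the minimum at the reactant end of the path, with Si5-C7 at 1.94 Å (bond order 0.77), Si5-C2 at 2.57 Å (0.07). The point at 97% of that stretch is not the path's end: its energy stands 2.7 kcal/mol above the minimum at the product end of the path. The step has a reaction energy in electronic energy between the minima at the two ends of the path at B3LYP-D3(BJ)/def2-SVP in the gas phase that comes to 0.1 kcal/mol.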